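Student: Which bonds change when this sulfine meets this alkene, and how high is the barrier of the step?

Tutor: Let us begin with the groups on the reacting atoms, and here is the step as drawn: `CC(C)/[CH:3]=[S+:2]/[O-:4].CC(C)O[CH:8]=[CH2:5]>>CC(C)O[C@H:8]1[C@H:3](C(C)C)[S:2][O:4][CH2:5]1`. In the sulfine, C3 carries an isopropyl group and one hydrogen and is double-bonded to S2. S2 has a positive formal charge and is bonded to O4, which has a negative formal charge. In the alkene, C8 carries an isopropoxy group and one hydrogen, and C5 is a methylene end.

As drawn, from left to right, this step is a 1,3-dipolar cycloaddition of a sulfine (a thiocarbonyl oxide) to an alkene. This sulfine has two forms, and this step starts from the one with the larger group on carbon across from the oxygen; its barrier and reaction energy count from that form alone.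

Two bonds form. The new bond C3-C8 joins the sulfine carbon to the alkene carbon with the isopropoxy group, and the new bond O4-C5 joins the oxygen to the methylene end. C3-S2 drops to a single bond, and C8-C5 drops to a single bond. The product has a new five-membered ring with sulfur and oxygen bonded to each other, and it has no formal charges. Its isopropyl and isopropoxy groups stand on neighbouring ring carbons, and each of these carbons is a stereocentre.

One level throughout, B3LYP-D3(BJ)/def2-SVP, gas phase, geometries and harmonic frequencies included; in this class two molecules meet at the saddle point; each barrier is taken from the separated molecules. A barrier with zero-point energy is the electronic barrier plus the change in the energy that vibrations retain at absolute zero. This step has an electronic barrier of 13.4 kcal/mol; with zero-point energy it stands at 15.0 kcal/mol: a correction of +1.6 kcal/mol. The class is counted over 491 steps: their median correction is +1.5 kcal/mol, and four in five of them fall between +1.3 kcal/mol and +1.8 kcal/mol; the step told here lies inside that range. With 1.5 kcal/mol added, the electronic barrier met the barrier with zero-point energy within 0.3 kcal/mol in at least four of five counted steps; the same serves for a further step of the class. Tried on this step: 13.4 kcal/mol and 1.5 kcal/mol add up to 14.9 kcal/mol; the calculation gives 15.0 kcal/mol: 0.1 kcal/mol off, inside the margin.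

How often such an estimate holds was counted on some computed cases of the class; for further cases it may hold less often.

A basis as small as def2-SVP describes oxidised sulfur poorly. B3LYP-D3(BJ)/def2-SVP puts this step's electronic barrier too low: on the same geometries ωB97M-V/def2-TZVP gives 26.3 kcal/mol.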